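`Fc1ccc([C:3]#[N+:7][O-:8])cc1.C[C:6]#[C:4]Br`

The ring of atoms in which the bonds change has five members, with C3, N7 and O8 from one molecule and C4 and C6 from the other, and the labelled reaction reads `Fc1ccc([C:3]#[N+:7][O-:8])cc1.C[C:6]#[C:4]Br>>C[c:6]1[o:8][n:7][c:3](-c2ccc(F)cc2)[c:4]1Br`. The step drawn here, read from left to right, is a 1,3-dipolar cycloaddition of a nitrile oxide to an alkyne. On the left stands the nitrile oxide `[O-:8][N+:7]#[C:3]c1ccc(F)cc1`: C3 is triply bonded to N7, N7 carries a formal positive charge, and O8 carries a formal negative charge. Beside it stands the alkyne `C[C:6]#[C:4]Br`, whose triple bond is C4-C6. On the right stands a single molecule, `C[c:6]1[o:8][n:7][c:3](-c2ccc(F)cc2)[c:4]1Br`, a five-membered ring with a formal charge on none of its atoms. Two bonds form. C3-C4 joins the carbon of the nitrile oxide, which bears the fluorophenyl group with its fluorine opposite the point of attachment, to the alkyne carbon that bears the bromine. O8-C6 joins the oxygen to the alkyne carbon that bears the methyl group. No link between two ring atoms breaks as drawn. With the ring of the product written in localised single and double bonds, C3-N7, triple on the left, is drawn double, and C4-C6, also triple on the left, is drawn double as well. The level is B3LYP-D3(BJ)/def2-SVP in the gas phase, for geometries and harmonic frequencies too; in this class two molecules become one; each reaction energy is the difference between the separate, relaxed molecules of the two sides: what the product side has, less what the reactant side has; 298.15 K, every species an ideal gas at 1 atm. The correction of this step is +16.6 kcal/mol: its reaction energy is -83.3 kcal/mol in electronic energy and -66.7 kcal/mol in free energy. The entropy term alone comes to +13.8 kcal/mol: the product is one molecule where two moved and turned freely, and that motion is now vibration; the rest of the correction, +2.8 kcal/mol, is zero-point energy and thermal enthalpy. For the 22,021 computed steps of whatever class in which two molecules become one, the largest with 28 non-hydrogen atoms, the median of the corrections is +18.1 kcal/mol and four in five fall between +16.1 kcal/mol and +19.7 kcal/mol; for a similar step of a class not counted here: add 18.1 kcal/mol to its electronic reaction energy; margin 2.0 kcal/mol. That count is mostly of cycloadditions, though, and a whole class of any kind can lie outside its margin, often at about 15 kcal/mol. Set apart as this class, 231 counted steps show a median correction of +18.6 kcal/mol, with +17.1 kcal/mol to +20.4 kcal/mol for four in five; this step lies under that range. For a further step of the class: add 18.6 kcal/mol to its electronic reaction energy to obtain the one in free energy; margin 1.8 kcal/mol, as far as that range reaches from the median; such a margin covers the correction alone and says nothing of how accurate either reaction energy is. The coarser rule, worked on this step, gives -65.2 kcal/mol where the calculation has -66.7 kcal/mol: 1.5 kcal/mol apart, inside the coarser rule's margin of 2.0 kcal/mol. The class's rule, worked likewise: -83.3 kcal/mol plus 18.6 kcal/mol gives -64.7 kcal/mol, 2.0 kcal/mol from the computed -66.7 kcal/mol, outside the class's margin of 1.8 kcal/mol; here the coarser rule comes nearer.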